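How far does the barrier of this step move between two kinds of calculation, and what do I allow for on the next one of its class: `[CH:4]#[N+:3][CH2-:8].C1CC1[CH:5]=[CH2:1]>>C1CC1[C@@H:5]1[CH:4]=[N:3][CH2:8][CH2:1]1`?

Look at the reacting atoms as drawn. On the alkene, C5 carries a cyclopropyl group and one hydrogen, and C1 is a terminal methylene carbon. On the other molecule, C4 carries one hydrogen and is triply bonded to N3, which bears the formal positive charge; N3 links to C8, a methylene carbon with the formal negative charge. The step drawn here, read from left to right, is a 1,3-dipolar cycloaddition of a nitrile ylide to an alkene. Two bonds form: C4-C5 and C8-C1. C5-C1 drops to a single bond. New in the neutral product is a five-membered ring of C5, C4, N3, C8 and C1, with a carbon-nitrogen double bond between C4 and N3; C5 is now a stereocentre.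

On geometries from B3LYP-D3(BJ)/def2-SVP throughout: electronic energies in the gas phase, with barriers from the separated molecules. Between B3LYP-D3(BJ)/def2-SVP and ωB97M-V/def2-TZVP this step's barrier moves by +2.4 kcal/mol: from 6.1 kcal/mol to 8.5 kcal/mol. The moves of 250 steps computed alike in its class have the median +2.9 kcal/mol; eight of ten of those steps lie between +2.4 kcal/mol and +3.5 kcal/mol: this step lies at the lower edge of that span. The rule to carry over to a next step of this class computed alike: barrier at B3LYP-D3(BJ)/def2-SVP plus the class's median gives the barrier at ωB97M-V/def2-TZVP, within 0.6 kcal/mol for eight of ten or more of the steps counted. With no median added, this step's two barriers, 6.1 kcal/mol and 8.5 kcal/mol, are 2.4 kcal/mol apart; the class's median added gives a sum of 9.0 kcal/mol, 0.5 kcal/mol away: within the allowance. This step is itself among the 250 steps counted.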